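A forecaster looking at this step had the drawn structures, the bonds that change, the level, the medium and the questions to answer. What it could not see was any energy, any length at the saddle point or any bond order from the calculation. The reaction, with labels on the reacting atoms, is drawn as `[H]/N=C(/N)[C:1](=O)[C:5](=[O:8])[NH:9]N>>[O+:8]#[C-:5].[H]/N=C(/N)[C:1](=O)[NH:9]N`. In the reactant C1 and C5 are adjacent carbonyl carbons. C1 bears one oxygen and a carbon that carries two nitrogens, C5 bears O8 and N9, and N9 bears a second nitrogen. In the products C5 and O8 stand alone as carbon monoxide, and N9 is joined directly to C1. The carbon with its two nitrogens is drawn unchanged on both sides. Reading one side against the other, one bond forms, N9-C1, and two break, C1-C5 and N9-C5.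

The forecaster reasoned that this would be a concerted shift of N9 from C5 to C1. The forecaster pictured N9 bridging C1 and C5 in a three-membered arrangement. It argued that thermal loss of carbon monoxide from two adjacent carbonyl groups should be costly. The forecaster thought that the bridging nitrogen would have to hold on to two carbons at once. It expected the stabilisation from carbon monoxide and the new bond to arrive only past the saddle point. The forecaster reasoned that the transition state would pay for partial bond breaking with small compensation. It concluded that the barrier should carry that whole cost. For the geometry the forecaster expected N9 to stay closer to C5 than to C1. It expected N9-C5 to be stretched and N9-C1 to remain an open contact. The forecaster judged the bonding changes to be roughly midway, and it concluded that the transition state would be central.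

The calculation can now be set against these points one at a time, and the energies come first. Energies are given in electronic energy at ωB97M-V/def2-TZVP//B3LYP-D3(BJ)/def2-SVP in the gas phase, unless something else is named, and a barrier is counted from the minimum at the reactant end of the path. The climb comes out as a barrier of 59.8 kcal/mol in electronic energy above the minimum at the reactant end of the path at ωB97M-V/def2-TZVP//B3LYP-D3(BJ)/def2-SVP in the gas phase. The blind forecast of 58.0 kcal/mol for the barrier in electronic energy above the minimum at the reactant end of the path at ωB97M-V/def2-TZVP//B3LYP-D3(BJ)/def2-SVP in the gas phase came out 1.8 kcal/mol too low, which counts as a hit. The overall balance of the step is a -1.0 kcal/mol reaction energy in electronic energy between the minima at the two ends of the path at ωB97M-V/def2-TZVP//B3LYP-D3(BJ)/def2-SVP in the gas phase.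

The geometry comes next, beginning with the bond between N9 and the carbon it leaves. Here the optimised structures have N9-C5 measuring 1.36 Å at the reactant end of the path and N9-C5 measuring 1.83 Å at the transition state. The forecast of 1.70 Å for N9-C5 came out 0.13 Å too short, which counts as a hit. The new bond has N9-C1 measuring 1.37 Å at the product end of the path as its target and stands at N9-C1 measuring 1.65 Å at the transition state. The forecast of 2.00 Å for N9-C1 came out 0.35 Å too long. The guess that N9 would stay closer to C5 than to C1 does not hold. The third bond in play between these atoms has C1-C5 measuring 1.55 Å at the reactant end of the path and C1-C5 measuring 1.53 Å at the transition state.

The motion across the saddle is a mode with a single imaginary frequency of 446i cm-1. N9-C5 makes up 62% of the stretching of the three forming and breaking bonds in the imaginary mode. N9-C1 makes up 29% of the stretching of the three forming and breaking bonds in the imaginary mode, and C1-C5 makes up 10% of the stretching of the three forming and breaking bonds in the imaginary mode. Along the whole route, the path runs in one stage.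

How far each bond has come needs a second convention: bond orders are Wiberg bond orders in the IAO basis and charges are IAO charges, at B3LYP-D3(BJ)/def2-SVP. The saddle point carries N9-C1 with a bond order of 0.64 at the transition state, C1-C5 with a bond order of 0.85 and N9-C5 with a bond order of 0.47. The bond order of N9-C5 at the transition state, 0.47, is smaller than that of C1-C5, 0.85. The departing carbonyl unit has C5-O8 with a bond order of 2.15 at the transition state. The atom in transit carries a charge of -0.22 e on N9 at the reactant end of the path and a charge of -0.26 e on N9 at the transition state. The carbon it leaves carries a charge of 0.37 e on C5 at the reactant end of the path and a charge of 0.42 e on C5 at the transition state, and the carbon it reaches carries a charge of 0.29 e on C1 at the reactant end of the path and a charge of 0.32 e on C1 at the transition state.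

Measured as progress, N9-C5 has made 62% of its change in bond order. N9-C1 has made 53% of its change in bond order, and C1-C5 has made 6% of its change in bond order. On average the three forming and breaking bonds stand at 40% of their change in bond order. N9-C5 is further along than C1-C5 at the transition state, and N9-C1 is further along than C1-C5 at the transition state. Along the path N9-C5 changes before C1-C5. The calculation also assigns a synchronicity of 0.58 at the transition state. On the look of the saddle point, the blind forecast that the transition state would be central holds: this is a central transition state.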